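The forecaster could see the two structures and the bonds that change, and it could see no number of the calculation: no energy, no length, no charge.

The reaction as drawn is `CC(=O)[CH:6]=[N+:4]=[N-:1].CC[CH:2]=[C:3](C)C>>CC[C@@H:2]1[C@H:6](C(C)=O)[N:4]=[N:1][C:3]1(C)C`. As drawn, from left to right, this step is a 1,3-dipolar cycloaddition of a diazo compound to an alkene. Partner A is `CC(=O)[CH:6]=[N+:4]=[N-:1]`, which bears N1, N4 and C6, and partner B is `CC[CH:2]=[C:3](C)C`, which bears C2 and C3.

What can be read off these structures? In partner A the chain runs from C6 through N4 to N1, with N1 at its end. N4 carries the formal positive charge and N1 the formal negative one. C6 carries an acetyl group and one hydrogen. In partner B a double bond joins C2 and C3. C2 carries an ethyl group and one hydrogen, and C3 carries two methyl groups. Two bonds form, C6-C2 and N1-C3, and they close a ring of five atoms: C2, C3, N1, N4 and C6. C6-N4 drops to a single bond, and so does C2-C3. The drawn product has a double bond between N4 and N1. Each group stays on its atom, so the ring bears the acetyl group on C6, the ethyl group on C2 and both methyl groups on C3.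

What would somebody expect from this alone? The forecaster reasoned that the acetyl group would pull electron density out of partner A and, mistakenly, that this would make C6 the more electrophilic end, which in a diazo compound is the terminal nitrogen, N1. It reasoned that partner B would be electron rich, with the larger coefficient of its occupied orbital on C2. It concluded that C6-C2 should run ahead of N1-C3. It thought the two methyl groups on C3 should also keep N1 at a distance. The forecaster expected N1-C3 to stand noticeably longer than C6-C2 at the transition state.

What of the height and the position on the path? The forecaster expected the acetyl group and an electron-rich partner B to ease the addition. It reasoned that the three alkyl groups of partner B would oppose the approach, and it concluded with a single figure for the barrier. The forecaster reasoned that closing the ring would be strongly exothermic and partner A reactive, so the transition state should sit early.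

Which distances does the calculation give the saddle point? The optimised structure has a C6-C2 distance of 2.28 Å at the transition state. The forecast of 2.22 Å for C6-C2 turned out 0.06 Å too short, which counts as a hit. At the nitrogen end of the new ring, the same structure has an N1-C3 distance of 2.17 Å. Concerning that distance, the forecast of 2.55 Å for N1-C3 turned out 0.38 Å too long. The finished ring has a C6-C2 distance of 1.55 Å at the product end of the path and an N1-C3 distance of 1.50 Å.

How far have the new bonds come at the saddle point? By bond order is meant the Wiberg bond order in the IAO basis, by charge the IAO charge, at B3LYP-D3(BJ)/def2-SVP. The bond order of C6-C2 at the transition state, 0.34, and that of N1-C3, 0.33, are about the same. C6-C2 has made 36% of its change in bond order at the transition state, and N1-C3 has made 35% of its change in bond order. At the transition state, C6-C2 and N1-C3 are about equally far along. The bonds that the partners bring along stand at a C6-N4 bond order of 1.22 at the transition state, a C2-C3 bond order of 1.48 and an N4-N1 bond order of 2.25. The two forming bonds have made 35% of their change in bond order on average. For the position of the saddle point on the path, the blind forecast that the transition state would be early holds: this is an early transition state.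

What does the whole step come to in energy? Here the level is ωB97M-V/def2-TZVP//B3LYP-D3(BJ)/def2-SVP in the gas phase, energies are told in electronic energy and a barrier is measured from the separated molecules, save where something else is named. For the step from end to end the calculation arrives at a reaction energy that comes to -32.1 kcal/mol between the separate, relaxed molecules of the two sides, in electronic energy at ωB97M-V/def2-TZVP//B3LYP-D3(BJ)/def2-SVP in the gas phase.

Which pairing of frontier orbitals lies closer? Partner B has the HOMO of partner B at -6.3 eV at B3LYP-D3(BJ)/def2-SVP, and partner A has the LUMO of partner A at -2.2 eV at B3LYP-D3(BJ)/def2-SVP. The gap from the HOMO of partner A to the LUMO of partner B at B3LYP-D3(BJ)/def2-SVP, 7.5 eV, is larger than the gap from the HOMO of partner B to the LUMO of partner A at B3LYP-D3(BJ)/def2-SVP, 4.2 eV. Partner B has given up 0.03 e of charge at the transition state, and partner A has taken up 0.03 e of charge at the transition state.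

What does it take to bring the partners into the shape of the saddle point? The electronic distortion energy of partner A at B3LYP-D3(BJ)/def2-SVP in the gas phase, 25.3 kcal/mol, is larger than that of partner B, 10.6 kcal/mol. The 25.3 kcal/mol of electronic energy to distort partner A, the 10.6 kcal/mol of electronic energy to distort partner B and the electronic interaction energy of -19.7 kcal/mol between them add up to the barrier of 16.2 kcal/mol in electronic energy above the separated molecules at B3LYP-D3(BJ)/def2-SVP in the gas phase.

Does a continuum around the molecules move the barrier? Going from the gas phase to a conductor-like polarizable continuum model of toluene at B3LYP-D3(BJ)/def2-SVP, in electronic energy, moves the barrier, counted from the separated molecules, by 0.8 kcal/mol: the two values count as about the same. Going from the gas phase to a conductor-like polarizable continuum model of acetonitrile at B3LYP-D3(BJ)/def2-SVP, in electronic energy, raises the barrier, counted from the separated molecules, by 1.5 kcal/mol.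

How high is the barrier itself? The barrier in electronic energy above the separated molecules in the gas phase, always with the saddle point and the minima on both sides as optimised at B3LYP-D3(BJ)/def2-SVP, comes to 16.2 kcal/mol at B3LYP-D3(BJ)/def2-SVP, 25.7 kcal/mol at B3LYP/6-31G(d), 19.2 kcal/mol at M06-2X/6-311+G(d,p), 16.1 kcal/mol at PBE0-D3(BJ)/def2-SVP and 20.7 kcal/mol at ωB97M-V/def2-TZVP. The blind forecast of 18.0 kcal/mol for the barrier in electronic energy above the separated molecules at ωB97M-V/def2-TZVP//B3LYP-D3(BJ)/def2-SVP in the gas phase turned out 2.7 kcal/mol too low.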